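Faced with `COC(=O)[N-:6][N+:3](C)=[CH2:9].FC(F)(F)C[C:4]#[CH:2]>>COC(=O)[N:6]1[N:3](C)[CH2:9][CH:2]=[C:4]1CC(F)(F)F`, the forecaster pictured a dipole running from C9 through N3 to N6 and adding across the triple bond. The step drawn here, read from left to right, is a 1,3-dipolar cycloaddition of an azomethine imine to an alkyne. Partner A is `[CH2:9]=[N+:3](C)[N-:6]C(=O)OC`, which bears N3, N6 and C9, and partner B is `[CH:2]#[C:4]CC(F)(F)F`, which bears C2 and C4. The drawn product holds a five-membered ring. Two bonds form, C9-C2 and N6-C4. C9-N3 drops to a single bond, and the triple bond between C2 and C4 becomes a double bond.

The forecaster then looked at what hangs on each end. It reasoned that the carbamate group should spread the negative charge of N6 onto the carbonyl oxygen. That would calm the dipole and leave N6 a reluctant nucleophile. C9 should then carry more of the reactive character. On the alkyne, the trifluoroethyl group was thought to polarise the triple bond and make the terminal carbon C2 the more electrophilic end. The forecaster concluded that the forming C9-C2 bond should be the shorter of the two. N6-C4 should be noticeably longer, with C4 the more substituted alkyne carbon and N6 the reluctant end.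

The forecaster next turned to the height of the climb. It argued that alkynes should be poorer dipole partners than alkenes, that the trifluoroethyl group should help only weakly with its fluorines one carbon removed, and that a dipole calmed by the carbamate should be no eager reactant. It judged that these points should fix one figure for the barrier above the complex of the two partners. A strongly exothermic ring closure should reach its saddle point with the bonds still long. The fairly advanced carbon-carbon bond was thought to pull the other way. The forecaster concluded that the transition state would be central.

Now to the calculation, and to the first thing a chemist asks of it: how far apart are the reacting ends at the saddle point? The optimised structure has a C9-C2 distance of 2.26 Å at the transition state. The forecast of 2.20 Å for C9-C2 turned out 0.06 Å too short, which counts as a hit. The second new bond comes in with an N6-C4 distance of 2.35 Å. The forecast of 2.45 Å for N6-C4 turned out 0.10 Å too long, which counts as a hit. For scale, the finished ring has a C9-C2 distance of 1.51 Å at the product end of the path and an N6-C4 distance of 1.42 Å. The path has a single stage.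

What does it cost to get there? For that question, unless something else is named, an energy here is an electronic energy at ωB97M-V/def2-TZVP on geometries from B3LYP-D3(BJ)/def2-SVP in the gas phase and a barrier is counted from the complex of the two partners. Forcing partner A into its saddle-point shape costs an electronic distortion energy of partner A of 12.7 kcal/mol at B3LYP-D3(BJ)/def2-SVP in the gas phase. Partner B asks for an electronic distortion energy of partner B of 8.4 kcal/mol at B3LYP-D3(BJ)/def2-SVP in the gas phase. The contact between the two brings an electronic interaction energy of -21.3 kcal/mol between the two distorted partners at the transition state at B3LYP-D3(BJ)/def2-SVP in the gas phase. The step itself needs an 11.0 kcal/mol barrier in electronic energy above the complex of the two partners at ωB97M-V/def2-TZVP//B3LYP-D3(BJ)/def2-SVP in the gas phase. The blind forecast of 18.0 kcal/mol for the barrier in electronic energy above the complex of the two partners at ωB97M-V/def2-TZVP//B3LYP-D3(BJ)/def2-SVP in the gas phase turned out 7.0 kcal/mol too high. The whole step carries a reaction energy that comes to -64.5 kcal/mol in electronic energy between the minima at the two ends of the path at ωB97M-V/def2-TZVP//B3LYP-D3(BJ)/def2-SVP in the gas phase.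

Which orbitals face each other across the forming ring? Partner A has the HOMO of partner A at -6.1 eV at B3LYP-D3(BJ)/def2-SVP and the LUMO of partner A at -1.7 eV at B3LYP-D3(BJ)/def2-SVP. Partner B has the HOMO of partner B at -7.9 eV at B3LYP-D3(BJ)/def2-SVP and the LUMO of partner B at 0.5 eV at B3LYP-D3(BJ)/def2-SVP. Setting the two pairings side by side, the gap from the HOMO of partner B to the LUMO of partner A at B3LYP-D3(BJ)/def2-SVP, 6.2 eV, is smaller than the gap from the HOMO of partner A to the LUMO of partner B at B3LYP-D3(BJ)/def2-SVP, 6.6 eV.

That leaves the look of the saddle point. Bond orders are Wiberg bond orders in the IAO basis and charges are IAO charges, at B3LYP-D3(BJ)/def2-SVP. In those terms the new bonds show a C9-C2 bond order of 0.29 at the transition state and an N6-C4 bond order of 0.21. The bonds already present in the partners show a C9-N3 bond order of 1.44 and a C2-C4 bond order of 2.57. Charge moves between the partners as well: partner A has given up 0.03 e of charge at the transition state, and partner B has taken up 0.03 e of charge at the transition state. As to how far the ring closure has come, C9-C2 has made 28% of its change in bond order at the transition state, and N6-C4 has made 20% of its change in bond order. On average the two forming bonds stand at 24% of their change in bond order, and the pair shows a synchronicity of 0.83 at the transition state. The blind forecast that the transition state would be central does not hold: the saddle point is early.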